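`c1(nn(nn1)CC(=O)N(c1n(nc(C2(CC2)C(F)(F)F)[c:3]1)C1CCCCC1)C[CH:9]=[CH2:6])-c1ccccc1`

The two bonds we have to deal with are C6-C3 and C6-C9, so let us put the step on the board as drawn: `c1(nn(nn1)CC(=O)N(c1n(nc(C2(CC2)C(F)(F)F)[c:3]1)C1CCCCC1)C[CH:9]=[CH2:6])-c1ccccc1>>FC(F)(F)C1(c2[c:3]3[CH2:6][CH:9]CN(C(Cn4nc(-c5ccccc5)nn4)=O)c3n(C3CCCCC3)n2)CC1`. C6-C3 forms. C6-C9 turns into a single bond. We see no bond on the drawing that breaks. The drawing shows a six-membered ring closure by an aryl radical onto an allyl group.

Now the neighbourhood of the reacting atoms. C3 is the pyrazole ring carbon that carries the unpaired electron in the reactant. One of its ring neighbours bears the amide nitrogen; the other bears the cyclopropane ring with its trifluoromethyl group. C6 is the terminal methylene of the allyl group, and C9 is the inner allyl carbon, which carries the unpaired electron in the product. The amide nitrogen holds the allyl group on the ring.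

What do we need to ask? How long is the forming bond at the saddle point, and how long is C6-C9 there? How high does the barrier lie, and where does the step finish?

For the drawn double bond, the computation shows C6-C9 of length 1.32 Å at the reactant end of the path. Next come a C6-C3 distance of 2.38 Å at the saddle and a C6-C9 distance of 1.34 Å at the saddle. The closed ring has C6-C3 measuring 1.50 Å at the product end of the path and a C6-C9 distance of 1.49 Å at the path's product end.

For the energies, gas-phase free energy (298 K, 1 atm, low modes treated after Grimme) is meant, measured from the minimum on the reactant side. Both energies and geometries were computed with a neural network potential, OrbMol v2. The calculation gives this step a barrier of 4.1 kcal/mol. And for where it finishes, we have a reaction energy that comes to -41.4 kcal/mol between the two end minima. The barrier comes from one starting conformer. The potential was trained to match ωB97M-V/def2-TZVPD.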